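`C[C:2]1=[C:8](c2ncco2)[CH2:4][C:1](=[O:7])[CH2:6]1>>C[C:2]([C:8](c1ncco1)=[CH2:4])=[CH2:6].[C-:1]#[O+:7]`

`C[C:2]1=[C:8](c2ccncc2)[CH2:4][C:1](=[O:7])[CH2:6]1>>C[C:2]([C:8](c1ccncc1)=[CH2:4])=[CH2:6].[C-:1]#[O+:7]`

Taken from left to right as drawn, each of the two reactions is a cheletropic loss of carbon monoxide from a cyclic ketone to a diene.

The oxazol-2-yl member and the 4-pyridyl member have the same core on the left-hand side: a five-membered ring ketone with one carbon-carbon double bond in the ring and a methyl group on that double bond. In each, C1 is the carbonyl carbon, double-bonded to O7, and it stands between the methylene carbons C4 and C6. C4 is bonded to C8, C6 is bonded to C2, and C8-C2 is the ring double bond, with the methyl group on C2. The right-hand side of each reaction has two molecules: carbon monoxide, made up of C1 and O7, and an open-chain diene. The bonds C4-C1 and C6-C1 are gone, so the ring is open. C4-C8 rises to a double bond, and so does C2-C6, while C8-C2 drops to a single bond. C1-O7 is drawn as a triple bond, with a formal charge on each atom. The one group that is changed is the ring on C8: an oxazol-2-yl group in the oxazol-2-yl member, a 4-pyridyl group in the 4-pyridyl member. On both sides of each reaction this group is bonded directly to C8, an atom whose bonds change.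

Right-hand side less left-hand side, taken between the separate, relaxed molecules of the two sides: that is either member's reaction energy; what is compared throughout is the electronic reaction energy in the gas phase; at neither level is a structure relaxed again: reactants and products stand as optimised at B3LYP-D3(BJ)/def2-SVP; two reaction energies within 1.0 kcal/mol of each other are too close to call; otherwise the more negative one is named as the lower.

The oxazol-2-yl member has a reaction energy of 28.1 kcal/mol at M06-2X/def2-TZVP, the 4-pyridyl member one of 25.4 kcal/mol: a difference of 2.7 kcal/mol, and the 4-pyridyl member lies lower.

At ωB97M-V/def2-TZVP the reaction energy of the oxazol-2-yl member is 29.1 kcal/mol and that of the 4-pyridyl member 26.6 kcal/mol: the 4-pyridyl member is lower in reaction energy by 2.5 kcal/mol.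

The difference, the 4-pyridyl member's reaction energy less the oxazol-2-yl member's, is what a formal exchange would cost or give: the 4-pyridyl member's reaction forwards together with the oxazol-2-yl member's backwards.

The oxazol-2-yl member's reaction energy shifts by +1.0 kcal/mol between M06-2X/def2-TZVP and ωB97M-V/def2-TZVP; the 4-pyridyl member's shifts by +1.2 kcal/mol; the difference reads -2.7 kcal/mol at M06-2X/def2-TZVP and -2.5 kcal/mol at ωB97M-V/def2-TZVP and so changes by 0.2 kcal/mol.

In this class, where 320 pairs of 264 reactions are counted, the median shift of a reaction energy is 1.8 kcal/mol in size, the median change of a difference 0.3 kcal/mol; eight in ten differences change by 0.5 kcal/mol or less; 173 pairs can be ranked at M06-2X/def2-TZVP, and at ωB97M-V/def2-TZVP the ranking is unchanged in 154, reversed in none and lost, as too close, in 19; this pair is one of the pairs counted for the class.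

If a pair is a new one of this class, carry the difference at M06-2X/def2-TZVP over unchanged; eight times out of ten the difference at ωB97M-V/def2-TZVP lies within 0.5 kcal/mol of that; in 154 of the 173 ranked pairs the lower member stays the same; single reaction energies are shifted at least twice as much, 1.8 kcal/mol against 0.3 kcal/mol in the median; the accuracy of either level is not what these counts test.

For this pair the rule is off by 0.2 kcal/mol, a miss within the 0.5 kcal/mol that covers eight pairs in ten; at M06-2X/def2-TZVP as at ωB97M-V/def2-TZVP, the lower reaction energy belongs to the 4-pyridyl member.

How often such an estimate holds was counted on some computed cases of the class; for further cases it may hold less often.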